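Problem as set: for `C=[C:7]([OH:1])[C:4](C)=[C:3](C)C>>C=[C:7]=[C:4](C)[C:3](C)(C)[OH:1]`, how high is the barrier above the reactant, and what are the C3-O1 and C7-O1 distances at the transition state? Convention for the answer below.

The energies are electronic energies at B3LYP-D3/TZVP in the gas phase, each side as the set optimised it: the energies and the saddle point come from the RGD1 data set, which assigned the saddle point to this reaction with a trained classifier and reports no path followed from it at a DFT level. Ours are the bond orders (Wiberg, IAO basis) and the IAO charges, at B3LYP-D3(BJ)/def2-SVP on the set's geometries.

Solution. Read the structures before anything else. In the reactant `C=[C:7]([OH:1])[C:4](C)=[C:3](C)C` the hydroxyl oxygen O1 sits on C7, and C7 is joined through C4 to C3, which carries two methyl groups. In the product `C=[C:7]=[C:4](C)[C:3](C)(C)[OH:1]` the same hydroxyl sits on C3. So C3-O1 forms and C7-O1 breaks. C4-C3 drops to a single bond, and C7-C4 rises to a double bond, which makes C7 the middle carbon of an allene. No bond to hydrogen changes. O1, C7, C4 and C3 are the reacting atoms, so the transition state is a ring of four atoms with O1 bridging C7 and C3.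

What would one guess from that? The forecaster reasoned that one oxygen would have to serve both partial bonds in a short, bent array. It thought oxygen a poor migrating group for such a bridge, so it expected a barrier above that of an ordinary pericyclic step. The forecaster pictured a polarised bridge with positive charge spread over the three carbons, and it expected both partial bonds to oxygen to be long and close to equal. The forming bond to the tertiary carbon should, in the forecaster's view, be slightly the longer one.

Now the energies. The calculation gives a 71.7 kcal/mol barrier above the reactant. On the barrier: the blind forecast of 49.0 kcal/mol for the barrier lies 22.7 kcal/mol under the calculated value. For the two sides the calculation gives a reaction energy that comes to 13.2 kcal/mol. The way back has a reverse barrier of 58.6 kcal/mol above the product.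

Next the geometry of the bridge. The calculation puts C3-O1 at 1.80 Å and C7-O1 at 1.67 Å at the transition state. On the forming bond: the forecast of 2.08 Å for C3-O1 is 0.28 Å longer than the calculated value. On the breaking bond: the forecast of 1.98 Å for C7-O1 is 0.31 Å longer than the calculated value. The bridge carries a bond order of 0.55 for C3-O1 and a bond order of 0.62 for C7-O1. On polarisation, the calculation gives O1 with a charge of -0.46 e, C3 with a charge of 0.26 e and C7 with a charge of 0.18 e.

Answer: a barrier of 71.7 kcal/mol above the reactant at B3LYP-D3/TZVP; C3-O1 at 1.80 Å and C7-O1 at 1.67 Å at the transition state.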